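`C[N+:2](C)([CH2:3][C:1](C(F)(F)C(F)(F)F)=[CH2:4])[O-:7]`

Start with what sits around the reacting atoms. N2 carries two methyl groups and the oxygen O7, with a formal plus on N2 and a formal minus on O7. C3 is a methylene group linking N2 to C1. C1 carries the pentafluoroethyl group and is double-bonded to C4, a methylene end.

The reaction as drawn is `C[N+:2](C)([CH2:3][C:1](C(F)(F)C(F)(F)F)=[CH2:4])[O-:7]>>C[N:2](C)[O:7][CH2:4][C:1](C(F)(F)C(F)(F)F)=[CH2:3]`.

The step drawn here, read from left to right, is a [2,3]-Meisenheimer rearrangement of an allylic amine oxide.

In this one step C4-O7 forms, C3-N2 breaks, C1-C3 rises to a double bond and C4-C1 drops to a single bond.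

The forecaster reasoned, mistakenly, that a weak, charged nitrogen-oxygen link would give way to a neutral carbon-oxygen single bond; in fact N2-O7 survives without its formal charges, and the bond given up is C3-N2. It expected the nitrogen to lose its charge and the step to run downhill. The forecaster reasoned that an alkene on both sides would leave nothing to offset that exchange. It thought the fluorinated group should make C4 a somewhat better acceptor for the incoming oxygen. The cyclic transition state should ask little of the geometry, and that should settle the height of the barrier.

So how high is the climb? Unless something else is named, an energy here is an electronic energy at ωB97M-V/def2-TZVP on geometries from B3LYP-D3(BJ)/def2-SVP in the gas phase and a barrier is counted from the reactant at its lowest located minimum.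

The saddle point between these two structures comes out with a barrier of 18.8 kcal/mol at ωB97M-V/def2-TZVP//B3LYP-D3(BJ)/def2-SVP in the gas phase, in electronic energy, above the reactant at its lowest located minimum.

The blind forecast of 21.0 kcal/mol for the barrier in electronic energy above the reactant at its lowest located minimum at ωB97M-V/def2-TZVP//B3LYP-D3(BJ)/def2-SVP in the gas phase was 2.2 kcal/mol too high.

A bare electronic energy is one way of quoting this saddle point, and a chemist planning a reaction will meet others. Zero-point energy is the energy of vibration that a molecule keeps even in its lowest state. Counting it, the calculation arrives at a barrier of 17.4 kcal/mol at ωB97M-V/def2-TZVP//B3LYP-D3(BJ)/def2-SVP in the gas phase, in electronic energy with zero-point energy, above the reactant at its lowest located minimum.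

Next comes a barrier of 17.3 kcal/mol at ωB97M-V/def2-TZVP//B3LYP-D3(BJ)/def2-SVP in the gas phase, in enthalpy, above the reactant at its lowest located minimum.

The figure a synthetic chemist usually reaches for is a barrier of 17.2 kcal/mol at ωB97M-V/def2-TZVP//B3LYP-D3(BJ)/def2-SVP in the gas phase, in free energy (harmonic, 1 atm), above the reactant at its lowest located minimum.

Treating the low modes differently gives a barrier of 17.3 kcal/mol at ωB97M-V/def2-TZVP//B3LYP-D3(BJ)/def2-SVP in the gas phase, in free energy (low modes after Grimme, 1 atm), above the reactant at its lowest located minimum.

A change of standard state gives a barrier of 17.2 kcal/mol at ωB97M-V/def2-TZVP//B3LYP-D3(BJ)/def2-SVP in the gas phase, in free energy (harmonic, 1 M), above the reactant at its lowest located minimum.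

With both changes in place, the calculation has a barrier of 17.3 kcal/mol at ωB97M-V/def2-TZVP//B3LYP-D3(BJ)/def2-SVP in the gas phase, in free energy (low modes after Grimme, 1 M), above the reactant at its lowest located minimum.

Now keep the geometries and swap the method: the barrier in electronic energy above the reactant at its lowest located minimum in the gas phase, always with the saddle point and the minima on both sides as optimised at B3LYP-D3(BJ)/def2-SVP, comes to 9.5 kcal/mol at B3LYP-D3(BJ)/def2-SVP, 10.9 kcal/mol at B3LYP/6-31G(d), 11.7 kcal/mol at PBE0-D3(BJ)/def2-SVP, 17.8 kcal/mol at ωB97X-D/def2-TZVP and 18.8 kcal/mol at ωB97M-V/def2-TZVP.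

Taking these one at a time, with B3LYP-D3(BJ)/def2-SVP as the reference, B3LYP/6-31G(d)//B3LYP-D3(BJ)/def2-SVP gives a barrier, counted from the reactant at its lowest located minimum, that is 1.4 kcal/mol higher, in electronic energy in the gas phase.

Next, with B3LYP-D3(BJ)/def2-SVP as the reference, PBE0-D3(BJ)/def2-SVP//B3LYP-D3(BJ)/def2-SVP gives a barrier, counted from the reactant at its lowest located minimum, that is 2.2 kcal/mol higher, in electronic energy in the gas phase.

Finally, with B3LYP-D3(BJ)/def2-SVP as the reference, ωB97X-D/def2-TZVP//B3LYP-D3(BJ)/def2-SVP gives a barrier, counted from the reactant at its lowest located minimum, that is 8.3 kcal/mol higher, in electronic energy in the gas phase.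

That leaves where the step leads.

The path ends with a reaction energy of -11.7 kcal/mol at ωB97M-V/def2-TZVP//B3LYP-D3(BJ)/def2-SVP in the gas phase, in electronic energy, between the minima at the two ends of the path.

The calculation also has a reaction energy of -11.7 kcal/mol at ωB97M-V/def2-TZVP//B3LYP-D3(BJ)/def2-SVP in the gas phase, in electronic energy, between the reactant and the product, each at its lowest located minimum.

The geometry's own level has a reaction energy of -15.0 kcal/mol at B3LYP-D3(BJ)/def2-SVP in the gas phase, in electronic energy, between the minima at the two ends of the path.

The blind forecast of -31.0 kcal/mol for the reaction energy in electronic energy between the reactant and the product, each at its lowest located minimum at ωB97M-V/def2-TZVP//B3LYP-D3(BJ)/def2-SVP in the gas phase was 19.3 kcal/mol too low.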